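`N/[N:4]=[NH+:6]\[CH2-:7].O[CH3:5]`

Bonds to keep straight: C5-C7 forms, N4-H5 forms, C5-H5 breaks, N4-N6 goes from double to single. That is the whole drawn bookkeeping for `N/[N:4]=[NH+:6]\[CH2-:7].O[CH3:5]>>N[NH:4][NH:6][CH2:7][CH2:5]O`.

The partners are `N/[N:4]=[NH+:6]\[CH2-:7]` and `O[CH3:5]`. In the nitrogen compound C7 is a methylene end with a formal negative charge, N6 beside it bears the formal positive charge, and N4 is drawn with a double bond to N6. In the alcohol C5 is the methyl carbon and H5 is one of its hydrogens. The carbon goes to C7 and the hydrogen goes to N4, giving the open chain `N[NH:4][NH:6][CH2:7][CH2:5]O`. In the product drawing N4-N6 drops to a single bond. At the saddle point the reacting atoms C7, N6, N4, H5 and C5 form a ring of five atoms.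

Note to self on method: saddle point and minima on both sides were optimised at B3LYP-D3(BJ)/def2-SVP in the gas phase, and each other level is a single point on those structures. Convention for these notes: unless something else is named, an energy here is an electronic energy at B3LYP-D3(BJ)/def2-SVP in the gas phase, and a barrier is counted from the separated molecules.

Questions to answer. How high is the barrier at the level of the optimisation? What do the two other levels give for the same step? How large is each shift, and in which direction?

For the optimisation level, the calculation finds a 41.0 kcal/mol barrier in electronic energy above the separated molecules at B3LYP-D3(BJ)/def2-SVP in the gas phase. Next, same name minus the correction term, comes a 45.9 kcal/mol barrier in electronic energy above the separated molecules at B3LYP/def2-SVP//B3LYP-D3(BJ)/def2-SVP in the gas phase. The third entry is a 46.7 kcal/mol barrier in electronic energy above the separated molecules at ωB97M-V/def2-TZVP//B3LYP-D3(BJ)/def2-SVP in the gas phase.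

Now the shifts, same order. Set against B3LYP-D3(BJ)/def2-SVP, B3LYP/def2-SVP//B3LYP-D3(BJ)/def2-SVP raises the barrier, counted from the separated molecules, by 4.9 kcal/mol, both in electronic energy in the gas phase. Set against B3LYP-D3(BJ)/def2-SVP, ωB97M-V/def2-TZVP//B3LYP-D3(BJ)/def2-SVP raises the barrier, counted from the separated molecules, by 5.6 kcal/mol, both in electronic energy in the gas phase.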